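Student: Which groups sit at the reacting atoms of this step, and which bonds change between its two sides?

Tutor: Start from the groups in the reaction as drawn, `CS[C:1](=[S:2])[O:4][C@@H:3](C(C)(C)C)[CH2:5][N+](=O)[O-]>>CS[C:1]([SH:2])=[O:4].CC(C)(C)/[CH:3]=[CH:5]\[N+](=O)[O-]`. As drawn, from left to right, this step is a Chugaev elimination. On the left stands one molecule. C3 carries a tert-butyl group and one hydrogen, and it is a stereocentre. Its neighbour C5 carries a nitro group, the hydrogen H5 and a second hydrogen. O4 links C3 to C1, and C1 also holds a methylsulfanyl group and the doubly bonded sulfur S2. On the right stand two molecules. In the smaller one, C1 bears the methylsulfanyl group, a double bond to O4 and a single bond to S2, and S2 bears the former H5. The other is a nitroalkene: C3 and C5 are joined by a double bond, each has one hydrogen, and the tert-butyl and nitro groups are drawn cis across that bond. New on the product side is H5-S2, as H5 passes from C5 to S2. Gone are H5-C5 and C3-O4. O4-C1 rises to a double bond, C5-C3 rises to a double bond, and C1-S2 drops to a single bond. At the transition state the reacting atoms form a ring of six atoms.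

Electronic energies in the gas phase are used throughout; a reaction energy is the difference between the separate, relaxed molecules of the two sides; only the level of the energy changes: the geometries are those of B3LYP-D3(BJ)/def2-SVP. From B3LYP-D3(BJ)/def2-SVP to ωB97M-V/def2-TZVP this step's reaction energy goes from 19.9 kcal/mol to 18.6 kcal/mol; that is a shift of -1.3 kcal/mol. Within the class, over 148 counted steps, the median shift is -2.2 kcal/mol and eight of ten fall between -3.2 kcal/mol and -0.7 kcal/mol; this step is among those counted and lies inside that span. As to a further step of the class, the reaction energy at ωB97M-V/def2-TZVP is estimated as the one at B3LYP-D3(BJ)/def2-SVP less 2.2 kcal/mol, give or take 1.5 kcal/mol, that span's farthest reach from its median; what the margin covers is the shift's spread among the counted steps, not the error of either level. For this step the rule yields 19.9 kcal/mol less 2.2 kcal/mol, that is 17.7 kcal/mol; the calculation at ωB97M-V/def2-TZVP has 18.6 kcal/mol; the difference, 0.9 kcal/mol, is inside the margin.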